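`Br/[CH:7]=[CH:1]/[CH:4]=[CH2:3].C/[CH:6]=[CH:8]/C=O`

Two bonds have to be made on this board, C3-C8 and C7-C6, and the step as drawn is `Br/[CH:7]=[CH:1]/[CH:4]=[CH2:3].C/[CH:6]=[CH:8]/C=O>>C[C@H:6]1[C@H:7](Br)[CH:1]=[CH:4][CH2:3][C@@H:8]1C=O`. As drawn, from left to right, this step is a Diels-Alder reaction. Let us read the atoms along the chain. C1-C7 drops to a single bond. C3-C4 drops to a single bond. C8-C6 drops to a single bond. C4-C1 rises to a double bond. The bromine stays on C7, the methyl group stays on C6 and the formyl group stays on C8, and the product carries a six-membered ring.

Now we want a height for the saddle point. What number do we write beside the arrow? Does it stay put when we change the kind of energy? And from which starting point do we count it?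

We begin by fixing our convention: unless the sentence names something else, read every energy as electronic energy at ωB97M-V/def2-TZVP on geometries from B3LYP-D3(BJ)/def2-SVP in the gas phase and every barrier as measured from the separated molecules. For the bare electronic energy, the calculation arrives at a barrier of 19.4 kcal/mol at ωB97M-V/def2-TZVP//B3LYP-D3(BJ)/def2-SVP in the gas phase, in electronic energy, above the separated molecules.

Zero-point energy is the vibrational energy that a molecule keeps even in its lowest vibrational state. With that term included, we write down a barrier of 21.5 kcal/mol at ωB97M-V/def2-TZVP//B3LYP-D3(BJ)/def2-SVP in the gas phase, in electronic energy with zero-point energy, above the separated molecules. Enthalpy comes next, with a barrier of 20.4 kcal/mol at ωB97M-V/def2-TZVP//B3LYP-D3(BJ)/def2-SVP in the gas phase, in enthalpy, above the separated molecules. Moving on to free energy, we have a barrier of 35.2 kcal/mol at ωB97M-V/def2-TZVP//B3LYP-D3(BJ)/def2-SVP in the gas phase, in free energy (harmonic, 1 atm), above the separated molecules. Now we take up the treatment of the low modes, and the board shows a barrier of 35.5 kcal/mol at ωB97M-V/def2-TZVP//B3LYP-D3(BJ)/def2-SVP in the gas phase, in free energy (low modes after Grimme, 1 atm), above the separated molecules. Then comes the standard state, where the harmonic treatment carries a barrier of 33.3 kcal/mol at ωB97M-V/def2-TZVP//B3LYP-D3(BJ)/def2-SVP in the gas phase, in free energy (harmonic, 1 M), above the separated molecules. Keeping that standard state and using Grimme's low modes, we arrive at a barrier of 33.7 kcal/mol at ωB97M-V/def2-TZVP//B3LYP-D3(BJ)/def2-SVP in the gas phase, in free energy (low modes after Grimme, 1 M), above the separated molecules.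

So much for the kinds of energy; let us turn to the starting point. The two molecules can also meet in a complex, and that minimum is a zero of its own. Counting from it, the calculation places a barrier of 20.8 kcal/mol at ωB97M-V/def2-TZVP//B3LYP-D3(BJ)/def2-SVP in the gas phase, in electronic energy, above the complex of the two partners. In free energy, that same zero carries a barrier of 24.8 kcal/mol at ωB97M-V/def2-TZVP//B3LYP-D3(BJ)/def2-SVP in the gas phase, in free energy (low modes after Grimme, 1 M), above the complex of the two partners. How far apart do the two zeros lie? Counted from the complex of the two partners the barrier in electronic energy at B3LYP-D3(BJ)/def2-SVP in the gas phase is 3.0 kcal/mol higher than counted from the separated molecules. Keep basis-set superposition in mind: with a double-zeta basis, partners that sit close use each other's basis functions, so the complex and the saddle point both come out a few kcal/mol too low relative to the separated molecules.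

Where does the step lead? The step shows a reaction energy of -37.3 kcal/mol at ωB97M-V/def2-TZVP//B3LYP-D3(BJ)/def2-SVP in the gas phase, in electronic energy, between the minima at the two ends of the path. It also shows a reaction energy of -33.7 kcal/mol at B3LYP-D3(BJ)/def2-SVP in the gas phase, in electronic energy, between the minima at the two ends of the path.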